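`O=[C:9]([CH:1]=[N+:7]=[N-:6])[CH2:8]CF`

The reacting atoms here are three carbons in a row, and the groups on them can be read directly from the drawing: C9 is a ketone carbon, flanked by a diazo carbon on one side and a methylene carbon on the other. The step as drawn is `O=[C:9]([CH:1]=[N+:7]=[N-:6])[CH2:8]CF>>[N:6]#[N:7].O=[C:9]=[CH:1][CH2:8]CF`. As drawn, from left to right, this step is a Wolff rearrangement.

The reactant `[N-:6]=[N+:7]=[CH:1][C:9](=O)[CH2:8]CF` is an open-chain diazo ketone with no ring anywhere. C1 carries one hydrogen, the carbonyl carbon C9 and the diazo nitrogen N7. N7 bears a formal positive charge and is doubly bonded to both C1 and the terminal nitrogen N6, which bears a formal negative charge. C9 carries the carbonyl oxygen, C1 and C8. C8 is a methylene carbon whose other carbon neighbour is a second methylene carbon, and that second carbon bears the fluorine. This carbon and its fluorine stand outside the reacting atoms, and the carbon-fluorine bond appears unchanged on both sides of the equation.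

Two bonds break and one forms. C1-N7 breaks, and the two nitrogens depart as dinitrogen, `[N:6]#[N:7]`, in which N7-N6 rises to a triple bond. C8-C9 breaks and the new bond C8-C1 forms, which moves the fluorine-bearing chain from C9 to C1. C9-C1 rises to a double bond. The organic product `O=[C:9]=[CH:1][CH2:8]CF` is a ketene: C9 now bears two double bonds, one to the oxygen and one to C1, and C1 bears its hydrogen and C8. Neither product carries a formal charge.

Barriers from the reactant at its lowest located minimum, in electronic energy, in the gas phase, on geometries optimised at B3LYP-D3(BJ)/def2-SVP. At B3LYP-D3(BJ)/def2-SVP this step's barrier is 44.6 kcal/mol, at ωB97M-V/def2-TZVP 33.2 kcal/mol: a move by -11.4 kcal/mol. For that change the class's median is -10.2 kcal/mol over 101 steps computed alike; eight of ten lie between -11.1 kcal/mol and -8.2 kcal/mol; this step lies under the lower end of that span. Add the class's median to a barrier at B3LYP-D3(BJ)/def2-SVP: in eight of ten or more of these steps the sum lay within 2.0 kcal/mol of the barrier at ωB97M-V/def2-TZVP; on a next step of the class allow for as much. For this step the sum is 34.4 kcal/mol and the barrier at ωB97M-V/def2-TZVP 33.2 kcal/mol: 1.2 kcal/mol apart, within the allowance; that allowance is the span's longer side: a step can lie beyond the nearer end of the span and within the allowance; taken as it is, the barrier at B3LYP-D3(BJ)/def2-SVP misses that at ωB97M-V/def2-TZVP by 11.4 kcal/mol; this step is itself among the 101 steps counted.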